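`C[C:6]1(C)[O:5][CH:2]=[C:7]1C1CCC1>>C[C:6](C)=[C:7](C1CCC1)[CH:2]=[O:5]`

`COC(=O)c1ccc([C:7]2=[CH:2][O:5][C:6]2(C)C)cc1>>COC(=O)c1ccc([C:7]([CH:2]=[O:5])=[C:6](C)C)cc1`

The pair shown is made of two reactions of a single class: from left to right as drawn, a four-electron ring opening of a 2H-oxete each time.

Same in both: the left-hand side is a four-membered ring of O5, C2, C7 and C6, with one hydrogen on C2 and two methyl groups on C6. The right-hand side has no such ring; it is an open-chain aldehyde with C2 as the aldehyde carbon. The bond changes are also shared by both reactions. O5-C6 breaks. O5-C2 rises to a double bond, and C7-C6 rises to a double bond. C2-C7 drops to a single bond.

The one changed group is the substituent on C7. In the cyclobutyl member it is a saturated four-membered carbon ring, bonded to C7 through one of its ring carbons. In the 4-(methoxycarbonyl)phenyl member it is a benzene ring bonded to C7, with the ester group at the ring position opposite that bond, so the whole benzene ring lies between the ester group and C7. In each member the group sits directly on C7, an atom whose bonds change, on both sides of the reaction: as a ring atom's substituent on the left-hand side, and on the alkene carbon bonded to C2 and C6 on the right-hand side.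

The structures of reactants and products were optimised once, in the gas phase, and both media use them; only the medium changes; the reaction energies stay electronic and at B3LYP-D3(BJ)/def2-SVP; either member's reaction energy is a difference between the reactant and the product, each at its lowest located minimum: right-hand side less left-hand side; lower means more negative or less positive, and a lower member is named only where the two differ by more than 1.0 kcal/mol.

In the gas phase, -20.9 kcal/mol is computed as the reaction energy of the cyclobutyl member, -18.2 kcal/mol as that of the 4-(methoxycarbonyl)phenyl member; the difference comes to 2.7 kcal/mol, and the lower value belongs to the cyclobutyl member.

The reaction energies in a conductor-like polarizable continuum model of acetonitrile are -21.8 kcal/mol (the cyclobutyl member) and -18.3 kcal/mol (the 4-(methoxycarbonyl)phenyl member); the difference comes to 3.5 kcal/mol, and the lower value belongs to the cyclobutyl member.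

Subtracting the cyclobutyl member's reaction energy from the 4-(methoxycarbonyl)phenyl member's gives the energy of a formal exchange: the 4-(methoxycarbonyl)phenyl member's reaction forwards, the cyclobutyl member's backwards.

From the gas phase to the conductor-like model of acetonitrile, -0.9 kcal/mol is the shift of the cyclobutyl member's reaction energy and -0.1 kcal/mol that of the 4-(methoxycarbonyl)phenyl member's; that takes the difference from +2.7 kcal/mol to +3.5 kcal/mol: a change of 0.8 kcal/mol.

For this class the count runs over 368 pairs, which draw on 264 reactions: the median shift of a reaction energy is 1.0 kcal/mol in size, the median change of a difference 0.6 kcal/mol; eight in ten differences change by 1.1 kcal/mol or less; of 303 pairs with a lower member in the gas phase, that member is still the lower in the conductor-like model of acetonitrile in 289, the other one in none, and the call is too close in 14; that count includes this pair.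

For one more pair from the class, take the difference in the conductor-like model of acetonitrile to be its value in the gas phase: within 1.1 kcal/mol of that value eight times out of ten; of the 303 ranked pairs the ranking survives in 289; single reaction energies are shifted more, but less than twice as much: 1.0 kcal/mol against 0.6 kcal/mol in the median; the 1.1 kcal/mol reflects how the differences scatter, not how accurate the continuum model is.

For this pair the rule is off by 0.8 kcal/mol, a miss within the 1.1 kcal/mol that covers eight pairs in ten; in the gas phase as in the conductor-like model of acetonitrile, the lower reaction energy belongs to the cyclobutyl member.

How often such an estimate holds was counted on some computed cases of the class; for further cases it may hold less often.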